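`C/[N:6]=[C:2](\C)[CH-:8][N+:9]#[C:1]c1cccc(F)c1`

What has to be made, and what has to be broken? Look for C1-N6 in the step as drawn: `C/[N:6]=[C:2](\C)[CH-:8][N+:9]#[C:1]c1cccc(F)c1>>C[n:6]1[c:2](C)[cH:8][n:9][c:1]1-c1cccc(F)c1`. As drawn, from left to right, this step is a ring closure of a C-imidoyl nitrile ylide to an imidazole.

C1-N6 is the one new bond, and it joins the two ends of a chain. Which bond breaks outright? None does.

What do you have on the left? You have one open-chain molecule, neutral overall, with two formal charges: a minus on C8 and a plus on N9. In that chain, N9 is triple-bonded to C1, and C2 is double-bonded to N6.

And on the right? You have one neutral five-membered ring with no formal charges at all.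

What becomes of the bonds between the two ends? Write the ring in one of its forms with alternating double bonds and you can read it off. C2-N6 drops to a single bond, C8-C2 rises to a double bond, and C1-N9 goes from triple to double.

What sits at the reacting atoms? C1 carries a phenyl ring, with a fluorine meta to the point of attachment. N6 carries a methyl group, C2 carries a second methyl group, and C8 carries one hydrogen.

Geometries, harmonic frequencies and energies are all computed at B3LYP-D3(BJ)/def2-SVP in the gas phase; throughout this class one molecule becomes another; the two reaction energies told here are taken between the reactant and the product, each at its lowest located minimum, as the product side's energy less the reactant side's; 298.15 K, every species an ideal gas at 1 atm. A correction of +5.5 kcal/mol leads from this step's reaction energy of -60.9 kcal/mol in electronic energy to -55.4 kcal/mol in free energy. The correction splits into +2.2 kcal/mol from zero-point energy and thermal enthalpy and +3.3 kcal/mol from the entropy term. Across all classes, over 14,077 computed steps in which one molecule becomes another (none larger than 26 non-hydrogen atoms), 0.0 kcal/mol is the median correction, and from -1.7 kcal/mol to +2.8 kcal/mol lie four in five; where no class is known, nothing is added to the electronic reaction energy; keep a margin of 2.8 kcal/mol. Counting this class alone, 43 steps give a median correction of +4.9 kcal/mol, four in five between +4.0 kcal/mol and +5.7 kcal/mol; the step told here stands inside that range. The finer rule puts the reaction energy in free energy of a further step of the class at its electronic reaction energy plus 4.9 kcal/mol, margin 0.9 kcal/mol, as far as that range reaches from the median; both margins are on the correction between the two kinds of energy, neither on the level's own error. Worked on this step, the rule by the count of molecules keeps -60.9 kcal/mol; computed: -55.4 kcal/mol; 5.5 kcal/mol apart, outside the count's margin of 2.8 kcal/mol. The class's rule, worked likewise: -60.9 kcal/mol plus 4.9 kcal/mol gives -56.0 kcal/mol, 0.6 kcal/mol from the computed -55.4 kcal/mol, inside the class's margin of 0.9 kcal/mol; on this step the class's rule is the closer of the two.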